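Look at what sits on the reacting atoms. The azide `[N-:5]=[N+:8]=[N:6]c1cccc(Cl)c1` carries a meta-chlorophenyl ring on N6, while N5 at the other end bears nothing but its neighbour N8. The alkene `[CH2:2]=[C:3](C)C` has two methyl groups on C3 and an unsubstituted methylene end at C2. In the product `C[C:3]1(C)[CH2:2][N:6](c2cccc(Cl)c2)[N:8]=[N:5]1` two new bonds close a five-membered ring: N6-C2 forms and N5-C3 forms. The aryl nitrogen thus ends up on the methylene carbon, and the bare nitrogen on the carbon that carries both methyl groups. C2-C3 and N6-N8 each drop to a single bond.

How high should the climb be? The forecaster reasoned that an azide adding to a plain alkene would be sluggish. It thought that the chlorine would pull the azide's orbitals down a little by induction and should ease the addition somewhat. The forecaster judged that making a fully substituted carbon at C3 would cost something in return. For the energy released, the forecaster argued that two pi bonds would be traded for two strong sigma bonds, and that one of those pi bonds should be weak. It expected the azide's lost conjugation with the aryl ring and the closing of the small ring to take part of that back.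

A word on conventions before any energy: what follows is electronic energy at ωB97M-V/def2-TZVP on geometries from B3LYP-D3(BJ)/def2-SVP in the gas phase wherever nothing else is named, with each barrier counted from the separated molecules. For this saddle point, whose reacting atoms make a ring of five, the calculation finds a barrier of 21.2 kcal/mol in electronic energy above the separated molecules at ωB97M-V/def2-TZVP//B3LYP-D3(BJ)/def2-SVP in the gas phase. The blind forecast of 22.0 kcal/mol for the barrier in electronic energy above the separated molecules at ωB97M-V/def2-TZVP//B3LYP-D3(BJ)/def2-SVP in the gas phase came out 0.8 kcal/mol too high, which counts as a hit. Across the whole step comes a -32.3 kcal/mol reaction energy in electronic energy between the separate, relaxed molecules of the two sides at ωB97M-V/def2-TZVP//B3LYP-D3(BJ)/def2-SVP in the gas phase. On that energy, the blind forecast of -30.0 kcal/mol for the reaction energy in electronic energy between the separate, relaxed molecules of the two sides at ωB97M-V/def2-TZVP//B3LYP-D3(BJ)/def2-SVP in the gas phase came out 2.3 kcal/mol too high.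

That barrier is one of several correct numbers for the same saddle point. Where does the count start? Azide and alkene form a complex on meeting, and starting from it one gets a barrier of 26.0 kcal/mol in electronic energy above the complex of the two partners at ωB97M-V/def2-TZVP//B3LYP-D3(BJ)/def2-SVP in the gas phase. At the level of the geometry itself, counted from the complex of the two partners the barrier in electronic energy at B3LYP-D3(BJ)/def2-SVP in the gas phase is 6.7 kcal/mol higher than counted from the separated molecules. One caution: in a basis of this size each partner borrows the other's basis functions once the two are close, which lowers the complex and the transition state by a few kcal/mol against the separated molecules (basis-set superposition).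

What remains is the method used on these fixed geometries. Set side by side, with the saddle point and the minima on both sides kept as optimised at B3LYP-D3(BJ)/def2-SVP, the barrier in electronic energy above the separated molecules in the gas phase comes to 14.8 kcal/mol at B3LYP-D3(BJ)/def2-SVP, 14.8 kcal/mol at PBE0-D3(BJ)/def2-SVP, 17.9 kcal/mol at PBE0-D3(BJ)/def2-TZVP, 19.2 kcal/mol at ωB97X-D/def2-SVP and 21.2 kcal/mol at ωB97M-V/def2-TZVP. Taking the shifts in turn, in electronic energy in the gas phase, the change from B3LYP-D3(BJ)/def2-SVP to PBE0-D3(BJ)/def2-SVP//B3LYP-D3(BJ)/def2-SVP moves the barrier, counted from the separated molecules, by 0.0 kcal/mol, which counts as about the same. With the same functional in another basis, in electronic energy in the gas phase, the change from B3LYP-D3(BJ)/def2-SVP to PBE0-D3(BJ)/def2-TZVP//B3LYP-D3(BJ)/def2-SVP raises the barrier, counted from the separated molecules, by 3.1 kcal/mol. Finally, in electronic energy in the gas phase, the change from B3LYP-D3(BJ)/def2-SVP to ωB97X-D/def2-SVP//B3LYP-D3(BJ)/def2-SVP raises the barrier, counted from the separated molecules, by 4.3 kcal/mol.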